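`CON(C)[CH2:1][N:7](C)[C:8](=O)O`

A methylene carbon, C1, stands between two nitrogen atoms of one molecule. On one side lies a nitrogen that bears a methyl group and a methoxy group; on the other lies N7, which bears a methyl group and the carbon C8. C8 carries a carbonyl oxygen and a hydroxyl group, so N7 and C8 belong to a carbamic acid, and H1 is one of the two hydrogens on C1. The step is drawn as `CON(C)[CH2:1][N:7](C)[C:8](=O)O>>CON(C)/[CH:1]=[N:7]/C.O=[CH:8]O`. In this step, as in every member of its class, a carbon-hydrogen bond forms, a carbon-hydrogen bond breaks, a carbon-nitrogen bond breaks and a carbon-nitrogen single bond becomes a double bond; the members are steps that start from one molecule, all from two public data sets and recomputed here. In the steps of one class the same bonds change and the same ones share an atom; the members have at most 10 non-hydrogen atoms.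

The reactant `CON(C)[CH2:1][N:7](C)[C:8](=O)O` is a single neutral molecule, and the drawing has two neutral products, `C/[N:7]=[CH:1]/N(C)OC` and `O=[CH:8]O`. The hydrogen H1 is the atom that changes its partner: the C1-H1 bond breaks and the C8-H1 bond forms. The N7-C8 bond breaks as well, which parts the carbamic acid carbon from its nitrogen and divides the one molecule into two. The C1-N7 bond rises to a double bond. At the saddle point the reacting atoms form a ring of four atoms, in the sequence C1, H1, C8, N7. New in the products are the double bond between C1 and N7 and the bond from C8 to H1: C1 now bears one hydrogen, the double bond and the nitrogen with the methoxy group, N7 bears its methyl group and the double bond, and C8, with the former H1, its carbonyl oxygen and its hydroxyl group, is the carbon of formic acid.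

One level throughout, B3LYP-D3(BJ)/def2-SVP, geometries and harmonic frequencies included; 298.15 K, an ideal gas at 1 atm; in this class one molecule passes through the saddle point; each barrier is taken from the minimum at the reactant end of the path. A Gibbs free energy of activation adds to the electronic barrier the changes in zero-point energy, thermal enthalpy and, times minus the temperature, entropy. In free energy the barrier of this step reads 73.8 kcal/mol, in electronic energy 77.9 kcal/mol: they differ by the correction, -4.1 kcal/mol. Among 83 steps of this class the correction runs from -5.1 kcal/mol to -2.4 kcal/mol in four cases of five, with -3.5 kcal/mol as its median; the step told here lies inside that range. For a further step of the class: its electronic barrier less 3.5 kcal/mol, margin 1.6 kcal/mol: enough in at least four of five counted steps. On this step the rule predicts 74.4 kcal/mol, the calculation finds 73.8 kcal/mol, 0.6 kcal/mol away, inside the margin.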